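Which groups sit on or next to the reacting atoms in `Cl[C:9]#[N+:4][O-:6].C[C:3](C)=[N:5]C(F)(F)F>>C[C:3]1(C)[O:6][N:4]=[C:9](Cl)[N:5]1C(F)(F)F`?

The step drawn here, read from left to right, is a 1,3-dipolar cycloaddition of a nitrile oxide to an imine.

What is the left-hand molecule? It is a nitrile oxide with a chlorine atom on C9. C9 carries a triple bond to N4, N4 bears a formal positive charge, and O6, bonded to N4, bears a formal negative charge.

And its partner? This is an imine in which C3 and N5 share a double bond. C3 bears two methyl groups and N5 bears a trifluoromethyl group.

What stands on the product side? A single molecule built on a five-membered ring, with no formal charge on any atom.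

Which bonds are new there? Two bonds form: C9-N5, which joins the carbon of the nitrile oxide to the imine nitrogen, and O6-C3, which joins the oxygen of the nitrile oxide to the imine carbon.

And which are gone? No pair of atoms bonded on the left stands apart on the right. N5-C3 drops to a single bond, and C9-N4, a triple bond on the left, is a double bond in the ring.

Reaction energies are differences between the separate, relaxed molecules of the two sides; electronic energies in the gas phase are used throughout; the geometries come from B3LYP-D3(BJ)/def2-SVP and stay the same at both levels.

At B3LYP-D3(BJ)/def2-SVP this step's reaction energy is -46.4 kcal/mol; at ωB97M-V/def2-TZVP it is -51.4 kcal/mol, a shift of -5.0 kcal/mol.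

For this class (74 counted steps), the shift has its median at -4.7 kcal/mol; -6.1 kcal/mol to -3.9 kcal/mol holds eight of ten; this step is among those counted and lies inside that span.

On a further step of the class, the estimate of the reaction energy at ωB97M-V/def2-TZVP is the value at B3LYP-D3(BJ)/def2-SVP less 4.7 kcal/mol, give or take 1.4 kcal/mol (how far the span above reaches from its median); it is the shift's spread that the margin measures: how near either level comes to the true value is another matter.

This step by the rule: -46.4 kcal/mol less 4.7 kcal/mol comes to -51.1 kcal/mol, where ωB97M-V/def2-TZVP gives -51.4 kcal/mol; 0.3 kcal/mol apart, inside the margin.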